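`C[Si](C)(C)[C:2]1=[CH:1][CH:9]=[CH:7][C@@H:4]1[SiH3:5]`

Start with the silicon groups as drawn: a trimethylsilyl group sits on C2, and right beside it, on C4, sits a plain silyl group, silicon Si5 carrying three hydrogens. The reaction as drawn is `C[Si](C)(C)[C:2]1=[CH:1][CH:9]=[CH:7][C@@H:4]1[SiH3:5]>>C[Si](C)(C)[C:2]1=[CH:4][C@@H:7]([SiH3:5])[CH:9]=[CH:1]1`. As drawn, from left to right, this step is a [1,5]-sigmatropic shift of a silyl group around a cyclopentadiene ring.

The reactant is a five-membered carbon ring, and going round it the atoms run C2, C1, C9, C7, C4 and back to C2. The ring double bonds are C1-C2 and C7-C9. C4 is the one saturated ring carbon: it bears a hydrogen and Si5, and it is bonded to C2 and C7. C2 bears the trimethylsilyl group and no hydrogen, while C1, C9 and C7 carry one hydrogen each. The two carbons that trade the silyl group, C4 and C7, are ring neighbours, and the single bond between them is single on both sides of the arrow. The Si5-C4 bond breaks and a new Si5-C7 bond forms, with the three hydrogens staying on Si5. In the ring, C4-C2 rises to a double bond and C9-C1 rises to a double bond, while C7-C9 drops to a single bond and C1-C2 drops to a single bond. The trimethylsilyl group stays on C2. In the product, C7 is the saturated ring carbon, bearing Si5 and a hydrogen, and the new ring double bonds are C2-C4 and C1-C9. C4 now carries just its hydrogen and stands between the two carbons that bear silicon.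

The geometries come from B3LYP-D3(BJ)/def2-SVP; the barriers, electronic energies in the gas phase, count from the reactant at its lowest located minimum. This step's barrier reads 13.9 kcal/mol at B3LYP/def2-SVP and 14.5 kcal/mol at B3LYP-D3(BJ)/def2-SVP, a move by +0.6 kcal/mol. Among the 212 steps of its class computed alike the median move is -0.4 kcal/mol; between -1.1 kcal/mol and +0.4 kcal/mol lie eight of ten: this step lies over the upper end of that span. A small median move, -0.4 kcal/mol: on a next step of this class computed alike allow for 0.8 kcal/mol around the barrier at B3LYP/def2-SVP with the median added: so near the sum came to the barrier at B3LYP-D3(BJ)/def2-SVP in eight of ten or more of these steps. This step's own sum, 13.5 kcal/mol, misses its barrier at B3LYP-D3(BJ)/def2-SVP by 1.0 kcal/mol: more than the allowance.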